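Start with what is drawn. In `CC(C)/[CH:7]=[N+:5](/C)[CH2-:9]`, C7 carries an isopropyl group and is double-bonded to N5, N5 carries a methyl group and a formal positive charge, and C9 is a methylene end with a formal negative charge. In `FC[C:4]#[CH:1]`, C1 is the terminal alkyne carbon with its hydrogen, and C4 carries the fluoromethyl group.

Which ends can pair up? Two new carbon-carbon bonds must form, and each pairing closes a five-membered ring holding N5. On the substituted carbon at substituted carbon path, drawn as `CC(C)/[CH:7]=[N+:5](/C)[CH2-:9].FC[C:4]#[CH:1]>>CC(C)[C@@H:7]1[N:5](C)[CH2:9][CH:1]=[C:4]1CF`, C7 bonds to C4 and C9 bonds to C1. On the substituted carbon at unsubstituted carbon path, drawn as `CC(C)/[CH:7]=[N+:5](/C)[CH2-:9].FC[C:4]#[CH:1]>>CC(C)[C@H:7]1[N:5](C)[CH2:9][C:4](CF)=[CH:1]1`, C7 bonds to C1 and C9 bonds to C4.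

What could be foreseen from the structures alone? The forecaster reasoned that two effects would pull against each other. The forecaster thought that the fluoromethyl group would make C1 the more electrophilic end of the alkyne. It reasoned that the isopropyl group would leave C9 with the larger share of the nucleophilic orbital. Pairing C9 with C1 should then gain from that match. The forecaster judged that this electronic bias would be small because the fluoromethyl group would be only a weak perturber. C7 and its isopropyl group should pay something real on approaching the fluoromethyl-bearing C4. The other pairing would spare that cost. The forecaster expected that the substituted carbon at unsubstituted carbon path would have the lower barrier. It guessed a figure for the gap as well.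

Unless something else is named, barriers are counted from the separated molecules and given in electronic energy, in the gas phase, at ωB97M-V/def2-TZVP//B3LYP-D3(BJ)/def2-SVP. On the barriers of the calculation, the blind forecast that the substituted carbon at unsubstituted carbon path would have the lower barrier holds: the barrier in electronic energy above the separated molecules at ωB97M-V/def2-TZVP//B3LYP-D3(BJ)/def2-SVP in the gas phase on the substituted carbon at substituted carbon path, -1.8 kcal/mol, is higher than that on the substituted carbon at unsubstituted carbon path, -3.2 kcal/mol. The blind forecast of 1.2 kcal/mol for the gap by which the substituted carbon at unsubstituted carbon path would lie below the other, both barriers taken in electronic energy above the separated molecules at ωB97M-V/def2-TZVP//B3LYP-D3(BJ)/def2-SVP in the gas phase, came out 0.2 kcal/mol too small, which counts as a hit.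

How do the reacting carbons stand at each saddle point, where the reacting atoms form a ring of five atoms? Charges are IAO charges and bond orders are Wiberg bond orders in the IAO basis, at B3LYP-D3(BJ)/def2-SVP. In the optimised structures, C7-C4 at the transition state of the substituted carbon at substituted carbon path, 2.64 Å, is longer than C9-C1, 2.46 Å. For the rival pairing, C7-C1 at the transition state of the substituted carbon at unsubstituted carbon path, 2.51 Å, is shorter than C9-C4, 2.59 Å. By the computed progress of the two bonds, at the transition state of the substituted carbon at unsubstituted carbon path, C7-C1 and C9-C4 are about equally far along. As for the position on the path, the transition state is early in both paths.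

What is the verdict between the two? In the calculation, the substituted carbon at unsubstituted carbon path is favoured over the substituted carbon at substituted carbon path, of the paths computed. By the computed barriers, the barrier in electronic energy above the separated molecules at ωB97M-V/def2-TZVP//B3LYP-D3(BJ)/def2-SVP in the gas phase of the substituted carbon at unsubstituted carbon path lies 1.4 kcal/mol below that of the substituted carbon at substituted carbon path.

One contrast between the two saddle points lies at the methylene end: the charge on C9 at the transition state of the substituted carbon at substituted carbon path, -0.31 e, is more positive than that at the transition state of the substituted carbon at unsubstituted carbon path, -0.34 e.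

What of the products? For the two ring compounds, the reaction energy in electronic energy between the separate, relaxed molecules of the two sides at ωB97M-V/def2-TZVP//B3LYP-D3(BJ)/def2-SVP in the gas phase on the substituted carbon at substituted carbon path, -89.7 kcal/mol, and that on the substituted carbon at unsubstituted carbon path, -89.7 kcal/mol, are about the same.

A second pair of barriers stands beside the first: the barrier in electronic energy above the separated molecules at B3LYP-D3(BJ)/def2-SVP in the gas phase on the substituted carbon at substituted carbon path, -4.7 kcal/mol, and that on the substituted carbon at unsubstituted carbon path, -5.7 kcal/mol, are about the same.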